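`C1C[C:6](=[CH2:8])[C:1]1=[CH2:2].COC(=O)C[CH:9]=[O:3]`

Each reacting end of the first molecule is a bare methylene: C2 sits on C1 and C8 sits on C6, and C1 and C6 are neighbours in a four-membered ring whose other two atoms are ring methylenes. In the second molecule the aldehyde carbon C9 carries one hydrogen, O3 and a methylene group, and that methylene bears the methyl ester. The reaction as drawn is `C1C[C:6](=[CH2:8])[C:1]1=[CH2:2].COC(=O)C[CH:9]=[O:3]>>COC(=O)C[C@@H:9]1[CH2:2][C:1]2=[C:6](CC2)[CH2:8][O:3]1`. As drawn, from left to right, this step is a hetero-Diels-Alder reaction of a diene with a heterodienophile.

Two bonds form, C2-C9 and C8-O3, and a six-membered ring closes. C1-C6 rises to a double bond. Each of C2-C1, C6-C8 and C9-O3 drops to a single bond.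

The forecaster reasoned that the four-membered ring would keep the diene ready to react at no conformational cost. It thought a carbonyl group would be a mediocre partner for a plain hydrocarbon diene. The forecaster assumed that the nearby ester group would make the aldehyde somewhat more electrophilic, though only modestly. From a locked, activated diene and a weakly activated aldehyde, the forecaster inferred the height of the barrier. For the whole step, one would expect a favourable trade of two pi bonds for two sigma bonds. The forecaster judged that the strong carbonyl pi bond would make that trade less favourable than in an all-carbon case. It concluded that the step would be clearly but moderately exothermic.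

Now the height of the climb. Unless the sentence names something else, read every energy as electronic energy at ωB97M-V/def2-TZVP on geometries from B3LYP-D3(BJ)/def2-SVP in the gas phase and every barrier as measured from the separated molecules. The exo transition state, with its reacting atoms in a ring of six, presents a barrier that comes to 23.4 kcal/mol in electronic energy above the separated molecules at ωB97M-V/def2-TZVP//B3LYP-D3(BJ)/def2-SVP in the gas phase. The blind forecast of 27.0 kcal/mol for the barrier in electronic energy above the separated molecules at ωB97M-V/def2-TZVP//B3LYP-D3(BJ)/def2-SVP in the gas phase came out 3.6 kcal/mol too high.

That figure is bare electronic energy, and the other kinds of energy come in turn. Zero-point vibration brings a barrier that comes to 26.0 kcal/mol in electronic energy with zero-point energy above the separated molecules at ωB97M-V/def2-TZVP//B3LYP-D3(BJ)/def2-SVP in the gas phase. The enthalpy of activation is the enthalpy of the saddle point minus the enthalpy of the starting point of the count. For this quantity the calculation yields a barrier that comes to 24.9 kcal/mol in enthalpy above the separated molecules at ωB97M-V/def2-TZVP//B3LYP-D3(BJ)/def2-SVP in the gas phase. The harmonic treatment of free energy comes to a barrier that comes to 40.0 kcal/mol in free energy (harmonic, 1 atm) above the separated molecules at ωB97M-V/def2-TZVP//B3LYP-D3(BJ)/def2-SVP in the gas phase. Treating the low modes after Grimme brings a barrier that comes to 40.1 kcal/mol in free energy (low modes after Grimme, 1 atm) above the separated molecules at ωB97M-V/def2-TZVP//B3LYP-D3(BJ)/def2-SVP in the gas phase. A change of standard state then brings a barrier that comes to 38.1 kcal/mol in free energy (harmonic, 1 M) above the separated molecules at ωB97M-V/def2-TZVP//B3LYP-D3(BJ)/def2-SVP in the gas phase and a barrier that comes to 38.2 kcal/mol in free energy (low modes after Grimme, 1 M) above the separated molecules at ωB97M-V/def2-TZVP//B3LYP-D3(BJ)/def2-SVP in the gas phase.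

A second zero lies at the complex that the two molecules form. This zero brings a barrier that comes to 28.4 kcal/mol in electronic energy above the complex of the two partners at ωB97M-V/def2-TZVP//B3LYP-D3(BJ)/def2-SVP in the gas phase. Its counterpart with Grimme's low modes is a barrier that comes to 31.9 kcal/mol in free energy (low modes after Grimme, 1 atm) above the complex of the two partners at ωB97M-V/def2-TZVP//B3LYP-D3(BJ)/def2-SVP in the gas phase.

How far apart do the two zeros lie? Counted from the complex of the two partners the barrier in electronic energy at B3LYP-D3(BJ)/def2-SVP in the gas phase is 8.1 kcal/mol higher than counted from the separated molecules. The depth of the complex is no sharp number here: in a double-zeta basis close partners borrow each other's basis functions, and that lowers both the complex and the transition state by a few kcal/mol against the separated molecules.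

The last question is where the step leads. The blind forecast of -19.0 kcal/mol for the reaction energy in electronic energy between the separate, relaxed molecules of the two sides at ωB97M-V/def2-TZVP//B3LYP-D3(BJ)/def2-SVP in the gas phase came out 5.7 kcal/mol too high. The step delivers a -24.7 kcal/mol reaction energy in electronic energy between the separate, relaxed molecules of the two sides at ωB97M-V/def2-TZVP//B3LYP-D3(BJ)/def2-SVP in the gas phase. The path shows a -19.7 kcal/mol reaction energy in electronic energy between the minima at the two ends of the path at ωB97M-V/def2-TZVP//B3LYP-D3(BJ)/def2-SVP in the gas phase. The geometry method returns a -16.1 kcal/mol reaction energy in electronic energy between the minima at the two ends of the path at B3LYP-D3(BJ)/def2-SVP in the gas phase.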